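`COC(=O)C[N+:1](=[CH2:5])[O-:2].COC[N:9]=[CH2:4]`

C5-C4 and O2-N9 are the two bonds to be made, and C5-N1 and C4-N9 are the double bonds that drop to single bonds, in the reaction `COC(=O)C[N+:1](=[CH2:5])[O-:2].COC[N:9]=[CH2:4]>>COC[N:9]1[O:2][N:1](CC(=O)OC)[CH2:5][CH2:4]1`. The step drawn here, read from left to right, is a 1,3-dipolar cycloaddition of a nitrone to an imine. This way round is one of two ways in which these two partners could add; calculation alone does not settle which way such partners take in an experiment. The nitrone is `COC(=O)C[N+:1](=[CH2:5])[O-:2]`. Its C5 is a methylene end, double-bonded to N1. N1 carries the formal positive charge and O2, bonded to N1, the formal negative charge. The third substituent on N1 is a methylene carbon that bears the methyl ester group. The imine is `COC[N:9]=[CH2:4]`. Its C4 is also a methylene end, double-bonded to N9, and N9 bears the methoxymethyl group. C5 and O2, the two ends of the nitrone's three-atom unit, are the atoms that take up C4 and N9 of the imine. In the product `COC[N:9]1[CH2:4][CH2:5][N:1](CC(=O)OC)[O:2]1` the two new bonds close a five-membered ring, with O2 between N9 and N1 and with C5 and C4 as its two methylene groups; N1 and O2 carry no formal charge. Both barriers count from the separated molecules, at B3LYP-D3(BJ)/def2-SVP in the gas phase, with geometries and harmonic frequencies of that level; in this class two molecules meet at the saddle point. Vibrations keep half a quantum each even at absolute zero: the zero-point energy; its change on the way to the saddle point goes into the barrier. A barrier of 13.5 kcal/mol with zero-point energy stands beside this step's electronic barrier of 11.9 kcal/mol: the correction is +1.6 kcal/mol. A median correction of +2.0 kcal/mol comes from 65 counted steps of the class; the range +1.6 kcal/mol to +2.2 kcal/mol covers four of five; the step told here lies at the lower end of that range. Once 2.0 kcal/mol was added, the electronic barrier came within the margin, 0.4 kcal/mol, of the barrier with zero-point energy in at least four of five counted steps; estimate a further step likewise. Tried on this step: 11.9 kcal/mol and 2.0 kcal/mol add up to 13.9 kcal/mol; the calculation gives 13.5 kcal/mol: 0.4 kcal/mol off, inside the margin.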